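`CC(=O)[N:6]=[C:3]=N.O=[CH:1]O`

Two bonds have to be made here, C1-C3 and N6-H1, and one has to be given up, C1-H1. The partners are `CC(=O)[N:6]=[C:3]=N` and `O=[CH:1]O`, and the product is the single molecule `[H]/N=[C:3](/[NH:6]C(C)=O)[C:1](=O)O`.

Reading the drawings: C1 is the carbon of formic acid, carrying a carbonyl oxygen, a hydroxyl group and the hydrogen H1. C3 is the central carbon of the other partner, double-bonded to N6 on one side and to a terminal nitrogen on the other. N6 carries the acetyl group. In the product C3 holds the carboxylic acid group through C1, N6 holds the former H1 and the acetyl group, and N6-C3 drops to a single bond. The terminal nitrogen keeps its double bond to C3.

The four reacting atoms C1, H1, N6 and C3 close a ring of four atoms at the transition state. What does that ring look like? How stretched is the bond from C1 to its hydrogen, how close has H1 come to N6, and how close are the two carbons?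

The energies are electronic energies at B3LYP-D3/TZVP in the gas phase, each side as the set optimised it, each molecule on its own: the energies and the saddle point come from the RGD1 data set, which assigned the saddle point to this reaction with a trained classifier and reports no path followed from it at a DFT level. Ours are the bond orders (Wiberg, IAO basis) and the IAO charges, at B3LYP-D3(BJ)/def2-SVP on the set's geometries.

The optimised saddle point has lengths of 2.40 Å for C1-C3 and 1.18 Å for N6-H1 and 1.61 Å for C1-H1 at the transition state. The lengths alone do not say what share of its change each bond has behind it, and for that the bond orders are the thing to ask. For the bond being given up, C1-H1 stands at 69% of its change in bond order. For the new bond to nitrogen, N6-H1 stands at 58% of its change in bond order. For the carbon-carbon bond, C1-C3 stands at 18% of its change in bond order. Comparing the two new bonds directly, at the transition state, N6-H1 is further along than C1-C3. How evenly do the three changes run, then? The calculation returns a synchronicity of 0.69 at the transition state.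

What about the double bond that has to give way? The bond orders show N6-C3 with a bond order of 1.45 at the transition state.

Does the saddle point look like the reactants or like the product? Over the whole set, on average the three forming and breaking bonds stand at 48% of their change in bond order at the transition state, and the saddle point is central.

Now the price. How high is the climb into this four-membered arrangement? The computed answer is a barrier above the separate reactants that comes to 63.2 kcal/mol. How do the two sides compare? The step comes with a -30.2 kcal/mol reaction energy. For the way back, the calculation finds a reverse barrier of 93.4 kcal/mol above the product.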